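In `FC(F)C[CH:3]=[O+:2][BH3-:4]>>FC(F)C[CH2:3][O:2][BH2:4]`, H4-C3 has to form and B4-H4 has to break. The step drawn here, read from left to right, is a hydride shift from boron to carbon in the Lewis adduct of a borane and a carbonyl compound. H4 starts on boron and ends on carbon, and O2 stays bonded to both C3 and B4. C3-O2 drops to a single bond as drawn, and the formal charges on O2 and B4 are gone on the right-hand side. Boron carries three hydrogens on the left and two on the right. The two fluorines stay where they are, on a carbon that bears no label.

For planning a reaction I want one figure for my notebook, but one saddle point can be quoted as several numbers, all correct. How high is the barrier? Does the figure move with the kind of energy? From which point does the count start?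

For a start, energies are given in electronic energy at ωB97M-V/def2-TZVP//B3LYP-D3(BJ)/def2-SVP in the gas phase, unless something else is named, and a barrier is counted from the reactant at its lowest located minimum. The step needs a 13.0 kcal/mol barrier in electronic energy above the reactant at its lowest located minimum at ωB97M-V/def2-TZVP//B3LYP-D3(BJ)/def2-SVP in the gas phase. Now go through the other kinds of energy one at a time, starting from that bare electronic energy.

Zero-point energy is the vibrational energy that a molecule keeps even in its lowest quantum state. Counting it, the step needs a 12.1 kcal/mol barrier in electronic energy with zero-point energy above the reactant at its lowest located minimum at ωB97M-V/def2-TZVP//B3LYP-D3(BJ)/def2-SVP in the gas phase. Seen as a shift, going from electronic energy to electronic energy with zero-point energy at B3LYP-D3(BJ)/def2-SVP in the gas phase moves the barrier, counted from the reactant at its lowest located minimum, by 0.9 kcal/mol, which counts as about the same.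

Enthalpy is the next kind on the way, and here the step needs an 11.9 kcal/mol barrier in enthalpy above the reactant at its lowest located minimum at ωB97M-V/def2-TZVP//B3LYP-D3(BJ)/def2-SVP in the gas phase. Seen as a shift, going from electronic energy to enthalpy at B3LYP-D3(BJ)/def2-SVP in the gas phase lowers the barrier, counted from the reactant at its lowest located minimum, by 1.1 kcal/mol.

Free energy comes next, and the calculation has a 12.2 kcal/mol barrier in free energy (harmonic, 1 atm) above the reactant at its lowest located minimum at ωB97M-V/def2-TZVP//B3LYP-D3(BJ)/def2-SVP in the gas phase. Seen as a shift, going from electronic energy to free energy (harmonic, 1 atm) at B3LYP-D3(BJ)/def2-SVP in the gas phase moves the barrier, counted from the reactant at its lowest located minimum, by 0.8 kcal/mol, which counts as about the same. Treating the low modes differently brings a 12.3 kcal/mol barrier in free energy (low modes after Grimme, 1 atm) above the reactant at its lowest located minimum at ωB97M-V/def2-TZVP//B3LYP-D3(BJ)/def2-SVP in the gas phase.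

The standard state is the last thing to change. The harmonic treatment then has a 12.2 kcal/mol barrier in free energy (harmonic, 1 M) above the reactant at its lowest located minimum at ωB97M-V/def2-TZVP//B3LYP-D3(BJ)/def2-SVP in the gas phase. The treatment of low modes after Grimme then has a 12.3 kcal/mol barrier in free energy (low modes after Grimme, 1 M) above the reactant at its lowest located minimum at ωB97M-V/def2-TZVP//B3LYP-D3(BJ)/def2-SVP in the gas phase.

Where else can the count start? The path itself has a minimum at its reactant end, and that is a starting point of its own. Taken from there, the step needs a 12.5 kcal/mol barrier in electronic energy above the minimum at the reactant end of the path at ωB97M-V/def2-TZVP//B3LYP-D3(BJ)/def2-SVP in the gas phase.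

Where does the step lead? The path has a reaction energy of -40.7 kcal/mol in electronic energy between the minima at the two ends of the path at B3LYP-D3(BJ)/def2-SVP in the gas phase. The step has a reaction energy of -41.4 kcal/mol in electronic energy between the minima at the two ends of the path at ωB97M-V/def2-TZVP//B3LYP-D3(BJ)/def2-SVP in the gas phase.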